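The forecaster could see the two drawn molecules, the product, the list of bonds that change, and the method to be used. It could see none of the computed energies, distances or bond orders. What the drawings give is this: partner A is `[CH2:5]=[CH:3]/[CH:7]=[CH:2]/C`, which bears C2, C3, C5 and C7, and partner B is `N#C/[CH:1]=[CH:4]/Cl`, which bears C1 and C4. C2 carries a methyl group and C5 is the plain methylene end of the same four-carbon chain. C1 carries the cyano group and C4 the chlorine. The product `C[C@H:2]1[CH:7]=[CH:3][CH2:5][C@H:4](Cl)[C@H:1]1C#N` is a six-membered carbon ring. To make it, C5-C4 forms and C2-C1 forms. Inside the chain C3-C7 rises to a double bond, while C5-C3 drops to a single bond, C7-C2 drops to a single bond and C4-C1 drops to a single bond. Methyl and cyano groups end up on neighbouring ring carbons.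

From that alone the forecaster reasoned toward the two forming distances. It reasoned that the unsubstituted end C5 would meet C4 with the easier approach, and that electron density should flow readily toward the end bearing the cyano group. The forecaster concluded that C5-C4 would be the tighter of the two contacts at the saddle point. The forecaster thought that C2-C1 would join two carbons that each carry a group, with methyl and cyano in each other's way. It expected that contact to stay considerably more open.

On the look of the saddle point, the forecaster pictured one bond advanced and the other still open. It judged that the geometry as a whole would lie between the two sides, and so it guessed a central transition state.

For the barrier, the forecaster argued that bringing two free molecules into one would cost entropy on top of the enthalpic climb. It thought that the cyano group would help, but that the help should be limited. The forecaster assumed that the methyl-bearing chain would also have to curl into its less comfortable shape, and that this should add a small cost.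

Now to the calculation, starting with geometry. In the endo saddle point the reacting atoms form a ring of six atoms, and along the path the bonds change in one stage. The optimised structure has a C5-C4 distance of 2.17 Å at the transition state. The forecast of 2.12 Å for C5-C4 came out 0.05 Å too short, which counts as a hit. The other new contact appears as a C2-C1 distance of 2.37 Å. For this distance, the forecast of 2.40 Å for C2-C1 came out 0.03 Å too long, which counts as a hit. For scale, the finished ring shows a C5-C4 distance of 1.53 Å at the product end of the path and a C2-C1 distance of 1.55 Å.

How much bonding lies in those contacts? A word on definitions: the bond orders are of Wiberg's kind, in the IAO basis and the charges are IAO charges, at B3LYP-D3(BJ)/def2-SVP. The computed saddle point has C5-C4 with a bond order of 0.41 at the transition state and C2-C1 with a bond order of 0.28. The former double bonds stand as C5-C3 with a bond order of 1.48, C7-C2 with a bond order of 1.49 and C4-C1 with a bond order of 1.43, and the coming ring double bond as C3-C7 with a bond order of 1.38. Measured as progress, on average the two forming bonds stand at 34% of their change in bond order. As to where the saddle point sits along the way, the blind forecast that the transition state would be central does not hold: the saddle point is early.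

That leaves the energies, with the convention that unless something else is named, an energy here is a free energy (harmonic, 1 atm) at M06-2X/def2-TZVP on geometries from B3LYP-D3(BJ)/def2-SVP in the gas phase, and a barrier is counted from the separated molecules. Ring formation comes with a reaction energy in free energy (harmonic, 1 atm) between the separate, relaxed molecules of the two sides at M06-2X/def2-TZVP//B3LYP-D3(BJ)/def2-SVP in the gas phase that comes to -26.1 kcal/mol. The climb to the saddle point is found as a barrier in free energy (harmonic, 1 atm) above the separated molecules at M06-2X/def2-TZVP//B3LYP-D3(BJ)/def2-SVP in the gas phase that comes to 33.2 kcal/mol. The blind forecast of 30.0 kcal/mol for the barrier in free energy (harmonic, 1 atm) above the separated molecules at M06-2X/def2-TZVP//B3LYP-D3(BJ)/def2-SVP in the gas phase came out 3.2 kcal/mol too low.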